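A forecaster looking at this step had the structures in front of it and the bonds that change, and it had no number from any calculation. The reaction as drawn is `O=[c:7]1[o:1][c:2](C2CCCC2)[n:5][s:6]1>>O=[C:7]=[O:1].C1CCC([C:2]#[N+:5][S-:6])C1`. As drawn, from left to right, this step is a loss of carbon dioxide from a 1,3,4-oxathiazol-2-one to a nitrile sulfide. The reactant `O=[c:7]1[o:1][c:2](C2CCCC2)[n:5][s:6]1` holds a ring of five atoms. Reading round it, O1 is joined to C2, C2 to N5, N5 to S6, S6 to C7 and C7 back to O1. The cyclopentyl group stands on C2, and C7 carries an oxygen outside the ring as a carbonyl group. C2-O1 breaks and S6-C7 breaks, so the ring opens at two places. C7 leaves with O1 and its carbonyl oxygen as carbon dioxide, `O=C=O`, and C2, N5 and S6 stay in one chain as `[S-:6][N+:5]#[C:2]C1CCCC1`, which bears the cyclopentyl group and formal charges on N5 and S6.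

The forecaster reasoned that the ring would lose some stabilization on the way to products. It reasoned that the nitrile sulfide would be a high-energy dipole. The forecaster thought the cyclopentyl group would help the developing carbon at C2 slightly and do little else. The forecaster guessed a figure for the barrier from these points. For the lengths the forecaster argued from bond strength and polarization. The forecaster judged C2-O1 to be comparatively strong and short, and it judged S6-C7 to be long, soft and weak. The forecaster reasoned that the sulfur lone pair would push electron density into the bond between nitrogen and sulfur. It expected S6-C7 to be much further along than C2-O1 at the transition state, and it guessed a stretched length for each of the two. The forecaster concluded that the transition state would be central, since the step should cost energy and both bonds should be lengthened with neither gone.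

The climb comes first. What follows is electronic energy at ωB97M-V/def2-TZVP on geometries from B3LYP-D3(BJ)/def2-SVP in the gas phase wherever nothing else is named, with each barrier counted from the minimum at the reactant end of the path. For this step the calculation gives a barrier in electronic energy above the minimum at the reactant end of the path at ωB97M-V/def2-TZVP//B3LYP-D3(BJ)/def2-SVP in the gas phase that comes to 38.6 kcal/mol. The blind forecast of 34.0 kcal/mol for the barrier in electronic energy above the minimum at the reactant end of the path at ωB97M-V/def2-TZVP//B3LYP-D3(BJ)/def2-SVP in the gas phase lies 4.6 kcal/mol under the calculated value. Next comes a 16.8 kcal/mol reaction energy in electronic energy between the minima at the two ends of the path at ωB97M-V/def2-TZVP//B3LYP-D3(BJ)/def2-SVP in the gas phase.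

The geometry of the oxygen side of the ring is the following question. The optimised structures set C2-O1 at 1.37 Å at the reactant end of the path against C2-O1 at 2.05 Å at the transition state. The forecast of 1.85 Å for C2-O1 is 0.20 Å shorter than the calculated value. For the sulfur side, the same two structures show S6-C7 at 1.79 Å at the reactant end of the path and S6-C7 at 2.20 Å at the transition state. The forecast of 2.30 Å for S6-C7 is 0.10 Å longer than the calculated value and counts as a hit.

The saddle point carries a single imaginary frequency of 397i cm-1. Along that mode, C2-O1 makes up 61% of the stretching of the two breaking bonds in the imaginary mode, while S6-C7 makes up 39% of the stretching of the two breaking bonds in the imaginary mode. By bond order is meant the Wiberg bond order in the IAO basis, by charge the IAO charge, at B3LYP-D3(BJ)/def2-SVP. The opening ring shows C2-O1 with a bond order of 0.26 at the transition state and S6-C7 with a bond order of 0.53. Elsewhere the structure has C2-N5 with a bond order of 2.29 and C7-O1 with a bond order of 1.55. Among the charges, the calculation places S6 with a charge of 0.33 e at the reactant end of the path beside S6 with a charge of 0.08 e at the transition state. The partner atom in that breaking bond has C7 with a charge of 0.36 e at the reactant end of the path beside C7 with a charge of 0.51 e at the transition state.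

How far the bonds have come is the last question. Along the path the bonds change in one stage, and along the path C2-O1 changes before S6-C7. C2-O1 has made 75% of its change in bond order at the transition state, and S6-C7 has made 50% of its change in bond order. The forecast that S6-C7 would be much further along than C2-O1 does not hold: C2-O1 is ahead. The two breaking bonds have made 63% of their change in bond order on average. The blind forecast that the transition state would be central does not hold: this is a late transition state.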